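The question: for the reaction `F[C:7]F.CO[C:8]1=[CH:1]CCC1=O>>CO[C@@:8]12C(=O)CC[C@@H:1]1[C:7]2(F)F`, which bonds change, in what sequence, where does the transition state lie and how high is the barrier?

One partner is a carbene carbon, C7, and it carries two fluorine atoms. The other partner is a five-membered ring that holds a ketone group and a carbon-carbon double bond. The two carbons of that double bond are C8 and C1. C8 bears a methoxy group and stands next to the ketone carbon. C1 bears one hydrogen and stands next to a ring methylene group. On the product side, C7 is bonded to both C8 and C1. Two bonds form, C7-C8 and C7-C1, and C8-C1 drops to a single bond. The product holds a three-membered ring fused to the five-membered one. The fluorine atoms, the methoxy group and the ketone group are all present in the product as drawn.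

As drawn, from left to right, this step is an addition of a singlet carbene to an alkene (cyclopropanation).

Two conventions apply to the path. The level is B3LYP-D3(BJ)/def2-SVP in the gas phase and the energies are given in electronic energy, unless something else is named; a barrier is counted from the complex of the two partners. Further, by bond order is meant the Wiberg bond order in the IAO basis.

The path runs from the reactant end to the product end. The atoms to watch are C7, C1 and C8. 25% into the stretch of the path in which the bonds change, the electronic energy at B3LYP-D3(BJ)/def2-SVP in the gas phase stands at 2.6 kcal/mol above the complex of the two partners; C7-C8 is 2.66 Å long (bond order 0.16), C7-C1 is 2.13 Å long (0.32).

Where on the path does the transition state lie? The transition state lies at 29% of the stretch of the path in which the bonds change. At that point, which of the two forming bonds has come further? At the transition state, C7-C8 is less advanced than C7-C1. How far have the two forming bonds come by then, counted in bond order? The two forming bonds have made 29% of their change in bond order at the transition state, on average: by that measure (under 40% early, over 60% late) it is early; where it lies on the way, in per cent of the stretch, is another measure.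

How high is the transition state? The calculation finds a 2.8 kcal/mol barrier in electronic energy above the complex of the two partners at B3LYP-D3(BJ)/def2-SVP in the gas phase. Beside it stands an 8.0 kcal/mol barrier in electronic energy above the complex of the two partners at ωB97M-V/def2-TZVP//B3LYP-D3(BJ)/def2-SVP in the gas phase.

Do C7-C1 and C7-C8 change together or one after the other? Along the path C7-C1 changes before C7-C8. Along the path the bonds change in one stage. At which points of the stretch is each bond half changed? C7-C1 is half changed at 35% of the stretch of the path in which the bonds change, and C7-C8 is half changed at 71% of that stretch.

Look once more at C7, C8 and C1. 99% into the stretch of the path in which the bonds change, the electronic energy at B3LYP-D3(BJ)/def2-SVP in the gas phase stands at 33.6 kcal/mol below the complex of the two partners; C7-C8 is 1.66 Å long (bond order 0.78), C7-C1 is 1.47 Å long (0.98).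

The point at 99% of that stretch is not the path's end: its energy stands 7.4 kcal/mol above the minimum at the product end of the path. The calculation gives a reaction energy of -41.0 kcal/mol in electronic energy between the minima at the two ends of the path at B3LYP-D3(BJ)/def2-SVP in the gas phase.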